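`[H]/[N:6]=[C:9](C)\[C:8](C)=[C:3](/C)O`

The bonds to settle are C3-C9, C8-N6, C3-C8 and C9-N6, in this step: `[H]/[N:6]=[C:9](C)\[C:8](C)=[C:3](/C)O>>C[C@:9]12[NH:6][C@@:8]1(C)[C@:3]2(C)O`. A carbon-carbon bond forms, a carbon-nitrogen bond forms, a carbon-carbon double bond becomes a single bond and a carbon-nitrogen double bond becomes a single bond: this pattern the step shares with the other members of its class, steps that start from one molecule, all from a public data set, all recomputed alike. The class takes in which changing bonds share an atom and leaves out all else in a structure; in size the members go up to 9 non-hydrogen atoms.

What is the starting molecule? It is one open chain through N6, C9, C8 and C3, with an imine at one end and an enol at the other. N6 carries a hydrogen and is double-bonded to C9. C9 carries a methyl group and is singly bonded to C8. C8 carries a methyl group and is double-bonded to C3, and C3 carries a methyl group and a hydroxyl group.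

Which atoms meet? The two ends of the chain do not join each other. C3, at one end, bonds to C9, two atoms along the chain: C3-C9 forms. N6, at the other end, bonds to C8, also two atoms along: C8-N6 forms.

What becomes of the double bonds? C3-C8 drops to a single bond, and C9-N6 drops to a single bond.

What is new in the product? Two three-membered rings share the carbons C8 and C9: one ring closes through C3, the other through N6. N6 is now a ring nitrogen with its hydrogen, C3 a ring carbon with its methyl and hydroxyl groups, and C8 and C9 each bear three ring bonds and a methyl group.

Both barriers are electronic energies in the gas phase, counted from the minimum at the reactant end of the path, on geometries from B3LYP-D3(BJ)/def2-SVP. The barrier of this step: 94.8 kcal/mol at M06-2X/def2-TZVP; 93.9 kcal/mol at ωB97M-V/def2-TZVP; the move, -0.9 kcal/mol. That move has a median of -1.3 kcal/mol in its class (91 steps computed alike) and runs from -2.8 kcal/mol to +0.5 kcal/mol in eight of ten: this step lies inside that span. Here the allowance outweighs the class's median move, -1.3 kcal/mol; for a next step of this class computed alike, add the class's median to its barrier at M06-2X/def2-TZVP and allow 1.8 kcal/mol either way for the barrier at ωB97M-V/def2-TZVP: of the steps counted, eight of ten or more bear that out. With nothing added this step's barriers at M06-2X/def2-TZVP and at ωB97M-V/def2-TZVP lie 0.9 kcal/mol apart; the sum with the median, 93.5 kcal/mol, is 0.4 kcal/mol off, within the allowance. This step belongs to the 91 steps counted.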